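`CO[C:4]([O:2][C@H:7](C(F)(F)F)[CH:6]=[CH2:9])=[CH2:1]`

The question is what replacing the trifluoromethyl group on C7 of `CO[C:4]([O:2][C@H:7](C(F)(F)F)[CH:6]=[CH2:9])=[CH2:1]>>CO[C:4](=[O:2])[CH2:1][CH2:9]/[CH:6]=[CH:7]/C(F)(F)F` by the phenyl group of `C=C[C@@H](OC(=C)OC)c1ccccc1` does to this rearrangement.

In both reactants C7 bears the varied group, the oxygen O2 and the vinyl carbon C6, whose double bond runs to the methylene end C9. O2 is joined to C4, which carries a methoxy group and the methylene end C1. So the varied group sits directly on an atom that loses a bond. O2-C7 breaks, C1-C9 forms, C4-O2 rises to a double bond, C7-C6 rises to a double bond, C1-C4 drops to a single bond and C6-C9 drops to a single bond.

From the structures, the forecaster reasoned that the breaking bond to oxygen would leave positive character on C7 and that C7 would gain double-bond character toward C6. The forecaster thought that a phenyl group would conjugate with that developing double bond and would spread the positive character through its ring. The forecaster expected the trifluoromethyl group to do the opposite, with inductive withdrawal and no conjugation raising the energy of the transition state. The forecaster concluded that the phenyl member would have the lower barrier and that the gap would be clear.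

Unless the sentence names something else, read every energy as electronic energy at ωB97M-V/def2-TZVP on geometries from B3LYP-D3(BJ)/def2-SVP in the gas phase and every barrier as measured from the reactant at its lowest located minimum. Turning to the direction of the effect: the blind forecast that the phenyl member would have the lower barrier holds: the barrier in electronic energy above the reactant at its lowest located minimum at ωB97M-V/def2-TZVP//B3LYP-D3(BJ)/def2-SVP in the gas phase for the trifluoromethyl member, 27.1 kcal/mol, is higher than that for the phenyl member, 24.7 kcal/mol. In the calculation, the barrier in electronic energy above the reactant at its lowest located minimum at ωB97M-V/def2-TZVP//B3LYP-D3(BJ)/def2-SVP in the gas phase of the phenyl member lies 2.4 kcal/mol below that of the trifluoromethyl member. As for the size of the gap, the blind forecast of 4.0 kcal/mol for the gap by which the phenyl member would lie below the other, both barriers taken in electronic energy above the reactant at its lowest located minimum at ωB97M-V/def2-TZVP//B3LYP-D3(BJ)/def2-SVP in the gas phase, came out 1.6 kcal/mol too large, which counts as a hit.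

At the saddle point the reacting atoms form a ring of six atoms, a boat in both members. The bond orders are of Wiberg's kind, in the IAO basis and the charges are IAO charges, at B3LYP-D3(BJ)/def2-SVP. The varied group stands on C7. The bond to ask about next is O2-C7, set against C1-C9. O2-C7 is further along than C1-C9 at the transition state of the trifluoromethyl member, and at the transition state of the phenyl member, C1-C9 is less advanced than O2-C7. How evenly do the two bonds change? The synchronicity at the transition state of the trifluoromethyl member, 0.70, is larger than that at the transition state of the phenyl member, 0.47. What charge sits on C7 itself? The charge on C7 at the transition state of the phenyl member, 0.03 e, is more positive than that at the transition state of the trifluoromethyl member, -0.03 e. O2 shows -0.44 e on O2 at the transition state of the trifluoromethyl member and -0.46 e on O2 at the transition state of the phenyl member. The two members are about the same in the mean share of their change in bond order that the two forming and breaking bonds have made, the charge on C1 and the charge on C9, all at the transition state, and the transition state is early in both members.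

Where does the step end? The reaction energy in electronic energy between the reactant and the product, each at its lowest located minimum at ωB97M-V/def2-TZVP//B3LYP-D3(BJ)/def2-SVP in the gas phase for the trifluoromethyl member, -38.7 kcal/mol, and that for the phenyl member, -37.7 kcal/mol, are about the same. For comparison, the barrier in electronic energy above the reactant at its lowest located minimum at B3LYP-D3(BJ)/def2-SVP in the gas phase for the trifluoromethyl member, 20.7 kcal/mol, is higher than that for the phenyl member, 18.6 kcal/mol.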